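Question: which molecules stand on each side of the step `COC(OC)[C:10]1=[CH:9][C:5](=[O:7])[C:8](=[O:4])[O:3]1>>COC(OC)[C:10]([CH:9]=[C:5]=[O:7])=[O:3].[C-:8]#[O+:4]`, and which bonds are gone or changed?

Answer: C10 carries a dimethoxymethyl group, a carbon with one hydrogen and two methoxy groups; next to it, C9 carries one hydrogen; C5 and C8 each carry a carbonyl oxygen, O7 and O4; O3 links C8 back to C10. As drawn, from left to right, this step is a loss of carbon monoxide from a furan-2,3-dione to an alpha-oxoketene. The reactant `COC(OC)C1=CC(=O)C(=O)O1` is a five-membered ring with one oxygen among its atoms and two adjacent carbonyl groups.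

The product side holds two molecules. The first, `COC(OC)[C:10](=[O:3])[CH:9]=[C:5]=[O:7]`, is an open chain in which C10 is a ketone carbon bearing O3, and C5 is the central carbon of the ketene unit, with double bonds to C9 and O7. The second, `[C-:8]#[O+:4]`, is carbon monoxide, made of C8 and O4 and drawn with a negative charge on C8 and a positive charge on O4.

Two bonds break, O3-C8 and C8-C5, and both belong to C8. No new pair of atoms is joined. O3-C10 rises to a double bond, C5-C9 rises to a double bond, C9-C10 drops to a single bond, and C8-O4 rises to a triple bond.

By reaction energy is meant the difference between the separate, relaxed molecules of the two sides; the comparison is of electronic energies in the gas phase; the two levels differ in how the energy is computed, not in the structures: the geometries are those of B3LYP-D3(BJ)/def2-SVP. This step's reaction energy is 16.6 kcal/mol at B3LYP-D3(BJ)/def2-SVP and 10.5 kcal/mol at B3LYP-D3(BJ)/def2-TZVP: a shift of -6.1 kcal/mol. In this class, with 350 steps counted, the median shift is -6.6 kcal/mol, with eight of ten between -7.7 kcal/mol and -6.1 kcal/mol; this step is among those counted and lies at the upper end of that span. For a further step in this class, take 6.6 kcal/mol off the value at B3LYP-D3(BJ)/def2-SVP, and the result estimates that step's reaction energy at B3LYP-D3(BJ)/def2-TZVP, give or take 1.1 kcal/mol (how far that span reaches from its median); the margin tells how well the one level can stand in for the other in this class, not how accurate either is. This step by the rule: 16.6 kcal/mol less 6.6 kcal/mol comes to 10.0 kcal/mol, against 10.5 kcal/mol at B3LYP-D3(BJ)/def2-TZVP; the difference, 0.5 kcal/mol, is inside the margin.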